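What happens when this ketene meets this aryl ketone, and how high is the barrier?

Begin with the groups on the atoms that react, in the reaction as drawn: `FC(F)(F)[C:3]([CH:6]=[C:4]=[O:7])=[O:5].C[C:1](c1cccc(C(F)(F)F)c1)=[O:10]>>C[C@@:1]1(c2cccc(C(F)(F)F)c2)[O:5][C:3](C(F)(F)F)=[CH:6][C:4](=[O:7])[O:10]1`. In the ketene partner, C3 carries a trifluoromethyl group and a double bond to O5. C3 is also joined to C6, which bears one hydrogen, and C6 is double-bonded to C4. C4 is the ketene carbon, with a second double bond to O7 and no other substituent. In the ketone, C1 carries a methyl group and a benzene ring, and that ring has a second trifluoromethyl group in the meta position. C1 is double-bonded to O10.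

Now read along the ketene partner from O5. The atoms O5, C3, C6 and C4 make a chain of four, with a double bond at each end, and its two end atoms are O5 and C4. The ketone offers a chain of two atoms, C1 and O10. A chain of four and a chain of two can close a ring of six, and the ends can pair in two ways: O5 with C1 and O10 with C4, or O5 with O10 and C1 with C4. The drawn product has O5 on C1 and O10 on C4. Its ring holds six atoms, in the order C1, O5, C3, C6, C4, O10.

So two bonds form, O5-C1 and C4-O10. Inside the ring, C3-C6 rises to a double bond, and O5-C3 drops to a single bond. C6-C4 drops to a single bond, and C1-O10 drops to a single bond as well. O7 stays on C4 as a carbonyl oxygen. C1 ends up bearing two different ring oxygens, its methyl group and its aryl ring, and the product is drawn as one stereoisomer at that carbon.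

The structures stop short of one thing, the height of the saddle point between the complex of the two partners and the product, and that takes a calculation.

No structure was relaxed in a solvent: each number there rests on single points at the gas-phase geometries and is set against the gas phase; energies are electronic, at B3LYP-D3(BJ)/def2-SVP, the barrier counted from the complex of the two partners; 0.5 kcal/mol or less counts as about the same.

The calculation gives a barrier of 6.6 kcal/mol in the gas phase.

The conductor-like model lowers the barrier by 0.2 kcal/mol in acetonitrile and lowers it by 0.1 kcal/mol in toluene: both count as about the same as in the gas phase.

SMD lowers the barrier by 0.9 kcal/mol in acetonitrile and lowers it by 0.7 kcal/mol in toluene.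

The two continuum models part most for acetonitrile: SMD gives a barrier 0.7 kcal/mol lower than the conductor-like model.

The charges are IAO charges.

The labelled atoms are C1 and O10 of the ketone's carbonyl group, and O5, C3, C6, C4 and O7 of the ketene partner; at them O5-C1 and C4-O10 form, C3-C6 rises to a double bond, and O5-C3, C6-C4 and C1-O10 each drop to a single bond.

Signs aside, the labelled atoms bear about as much charge at the transition state as at the reactant end of the path.

In every 100 steps computed alike whose labelled atoms bear about as much charge, signs aside, at the transition state, acetonitrile in the conductor-like model lowers the barrier in 46, raises it in 18 and leaves it about the same in 36: this step belongs to the 36 with about the same barrier; in SMD acetonitrile lowers this step's barrier.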